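Which bonds have to go, and does any new bond have to be made? The step as drawn is `C[C@@:9]12[N:8]=[N:4][C@@H:6]([N:11]=[N:2]1)[C:10](C)=[C:1]2Br>>C[c:9]1[n:8][n:4][cH:6][c:10](C)[c:1]1Br.[N:11]#[N:2]`. Two bonds break, C9-N2 and N11-C6, and the drawing marks none that forms. N2 and N11 leave as `N#N`, their link drawn double on the left and triple on the right. What stays behind is `Cc1cnnc(C)c1Br`, a six-membered ring that carries the bromine and two methyl groups. The step drawn here, read from left to right, is a retro-Diels-Alder loss of dinitrogen from the bicyclic adduct of an azine and an alkyne.

A careful reader asks what "the barrier" of this step refers to. How high is the saddle point, in which kind of energy, and counted from where? Does the figure stay put when the kind of energy, the method or the surrounding medium changes? Those questions need a convention before they need a number. Unless something else is named, an energy here is an electronic energy at ωB97M-V/def2-TZVP on geometries from B3LYP-D3(BJ)/def2-SVP in the gas phase and a barrier is counted from the reactant at its lowest located minimum. On that footing, the calculation places the saddle point at a barrier of 1.9 kcal/mol in electronic energy above the reactant at its lowest located minimum at ωB97M-V/def2-TZVP//B3LYP-D3(BJ)/def2-SVP in the gas phase.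

That figure leaves the vibrations of the molecule out of account, and they are the next thing to check. Zero-point energy is the energy of vibration that a molecule retains even in its lowest vibrational state. Adding this term gives a barrier of 1.1 kcal/mol in electronic energy with zero-point energy above the reactant at its lowest located minimum at ωB97M-V/def2-TZVP//B3LYP-D3(BJ)/def2-SVP in the gas phase. What about heat content? The step has a barrier of 1.1 kcal/mol in enthalpy above the reactant at its lowest located minimum at ωB97M-V/def2-TZVP//B3LYP-D3(BJ)/def2-SVP in the gas phase.

Free energy is the next kind to examine, and it brings two further choices. Does the handling of the low modes matter? With the correction applied, the step has a barrier of 1.0 kcal/mol in free energy (low modes after Grimme, 1 atm) above the reactant at its lowest located minimum at ωB97M-V/def2-TZVP//B3LYP-D3(BJ)/def2-SVP in the gas phase. And the standard state? The molar choice brings a barrier of 1.0 kcal/mol in free energy (low modes after Grimme, 1 M) above the reactant at its lowest located minimum at ωB97M-V/def2-TZVP//B3LYP-D3(BJ)/def2-SVP in the gas phase.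

Now hold the structures fixed and change the method. On the geometries optimised at B3LYP-D3(BJ)/def2-SVP, the saddle point's and those of the minima on both sides, the barrier in electronic energy above the reactant at its lowest located minimum in the gas phase comes to 1.0 kcal/mol at B3LYP-D3(BJ)/def2-SVP, 0.8 kcal/mol at B3LYP/6-31G(d), 0.9 kcal/mol at B3LYP-D3(BJ)/6-31G(d) and 1.9 kcal/mol at ωB97M-V/def2-TZVP. How far does one of those values sit from the one belonging to the geometry's own level? With B3LYP-D3(BJ)/def2-SVP as the reference, B3LYP/6-31G(d)//B3LYP-D3(BJ)/def2-SVP moves the barrier, counted from the reactant at its lowest located minimum, by no more than 0.2 kcal/mol, in electronic energy in the gas phase: the two values count as about the same.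

The medium remains to be tested, with a continuum placed around the molecule. For acetonitrile, the barrier, counted from the reactant at its lowest located minimum, moves by 0.3 kcal/mol on the way from the gas phase into the SMD (solvation model based on density) continuum model of acetonitrile, at B3LYP-D3(BJ)/def2-SVP, in electronic energy: the two values count as about the same. For toluene, the barrier, counted from the reactant at its lowest located minimum, moves by 0.1 kcal/mol on the way from the gas phase into the SMD (solvation model based on density) continuum model of toluene, at B3LYP-D3(BJ)/def2-SVP, in electronic energy: the two values count as about the same.

Where does the step lead? The path ends with a -64.8 kcal/mol reaction energy in electronic energy between the minima at the two ends of the path at ωB97M-V/def2-TZVP//B3LYP-D3(BJ)/def2-SVP in the gas phase. The path also shows a -63.9 kcal/mol reaction energy in electronic energy between the minima at the two ends of the path at B3LYP-D3(BJ)/def2-SVP in the gas phase.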